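`CC[N+:6](=[CH2:4])[O-:9].O=C1OC[CH:5]=[CH:1]1`

How does the group on N6 change the barrier when a nitrone adds across the double bond of this unsaturated lactone?

Start with the drawing, taking the ethyl member as the model: `CC[N+:6](=[CH2:4])[O-:9].O=C1OC[CH:5]=[CH:1]1>>CC[N:6]1[CH2:4][C@@H:1]2C(=O)OC[C@@H:5]2[O:9]1`. In the nitrone `CC[N+:6](=[CH2:4])[O-:9]`, N6 stands between C4 and O9. C4 is a bare methylene end carrying only hydrogens, O9 bears the negative formal charge, and N6 bears the positive one along with the ethyl group. The partner is `O=C1OC[CH:5]=[CH:1]1`, a ring of five atoms. In that ring, C1 sits next to the carbonyl carbon, while C5 sits next to the ring methylene that carries the ring oxygen.

Two bonds form, C4-C1 and O9-C5. C1-C5 drops to a single bond, and C4-N6 drops to a single bond as well. The atoms C4, N6, O9, C5 and C1 end up in one new ring of five atoms, and the lactone ring stays attached at C1 and C5.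

Only the group on N6 differs from member to member. N6 is bonded to both C4 and O9, yet it takes part in neither new bond. Three groups reach N6 through a methylene carbon: the ethyl group, the (methoxycarbonyl)methyl group of `[CH2:4]=[N+:6]([O-:9])CC(=O)OC`, with its ester one carbon from N6, and the allyl group of `C=CC[N+:6](=[CH2:4])[O-:9]`, with its double bond one carbon from N6. The phenyl group of `[CH2:4]=[N+:6]([O-:9])c1ccccc1` stands apart, joined to N6 by a ring carbon.

What would one predict from these drawings alone? The forecaster reasoned that the lactone would be the electron-poor partner and that density pushed into the nitrone would speed the addition. The forecaster expected the plain saturated ethyl group to give the lowest barrier. The forecaster thought that the allyl group would sit just above it, with its double bond pulling mildly through the bonds. The ester group was expected to pull density away from the nitrone and raise the barrier further. The forecaster expected the highest barrier of the four from the phenyl group, since conjugation should stabilize the starting dipole.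

Energies now enter, on one convention: unless something else is named, an energy here is an electronic energy at ωB97M-V/def2-TZVP on geometries from B3LYP-D3(BJ)/def2-SVP in the gas phase, and a barrier is counted from the separated molecules.

The blind forecast that the barriers would rise in the order the ethyl member, the allyl member, the (methoxycarbonyl)methyl member and the phenyl member does not hold: in rising order of the barrier in electronic energy above the separated molecules at ωB97M-V/def2-TZVP//B3LYP-D3(BJ)/def2-SVP in the gas phase: the phenyl member, 4.2 kcal/mol; the (methoxycarbonyl)methyl member, 6.3 kcal/mol, and the allyl member, 6.4 kcal/mol, about the same; the ethyl member, 7.6 kcal/mol.

That comparison leaves a range of 3.4 kcal/mol between the lowest and the highest value of the barrier in electronic energy above the separated molecules at ωB97M-V/def2-TZVP//B3LYP-D3(BJ)/def2-SVP in the gas phase in the series.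

Now the reaction energies. Ring closure in the calculation comes with a reaction energy of -34.7 kcal/mol in electronic energy between the separate, relaxed molecules of the two sides at ωB97M-V/def2-TZVP//B3LYP-D3(BJ)/def2-SVP in the gas phase for the ethyl member. Next comes a reaction energy of -36.2 kcal/mol in electronic energy between the separate, relaxed molecules of the two sides at ωB97M-V/def2-TZVP//B3LYP-D3(BJ)/def2-SVP in the gas phase for the (methoxycarbonyl)methyl member. Then stands a reaction energy of -35.0 kcal/mol in electronic energy between the separate, relaxed molecules of the two sides at ωB97M-V/def2-TZVP//B3LYP-D3(BJ)/def2-SVP in the gas phase for the allyl member. The fourth value is a reaction energy of -37.2 kcal/mol in electronic energy between the separate, relaxed molecules of the two sides at ωB97M-V/def2-TZVP//B3LYP-D3(BJ)/def2-SVP in the gas phase for the phenyl member.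

Does the reaction energy go along with the barrier here?

Among the four members, in every pair that differs in both, the lower barrier in electronic energy above the separated molecules at ωB97M-V/def2-TZVP//B3LYP-D3(BJ)/def2-SVP in the gas phase goes with the lower reaction energy between the separate, relaxed molecules of the two sides; in two further pairs the barrier differs though the reaction energy does not.

Now the transition states themselves. For bond progress one convention applies: by bond order is meant the Wiberg bond order in the IAO basis, by charge the IAO charge, at B3LYP-D3(BJ)/def2-SVP.

How far have the two forming bonds come at each transition state? On average the two forming bonds stand at 41% of their change in bond order at the transition state of the ethyl member, and on average the two forming bonds stand at 40% of their change in bond order at the transition state of the allyl member. On average the two forming bonds stand at 38% of their change in bond order at the transition state of the (methoxycarbonyl)methyl member, and on average the two forming bonds stand at 37% of their change in bond order at the transition state of the phenyl member. In the calculation, the transition state of the ethyl member is central, and the transition state of the allyl member is central. Likewise, the transition state of the (methoxycarbonyl)methyl member is early, and the transition state of the phenyl member is early.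

How evenly do the two new bonds grow? Here O9-C5 and C4-C1 are about equally far along at the transition state of the ethyl member, with a synchronicity of 0.95 at the transition state of the ethyl member. Also, O9-C5 and C4-C1 are about equally far along at the transition state of the phenyl member, with a synchronicity of 0.98 at the transition state of the phenyl member. The remaining pair shows a synchronicity of 0.96 at the transition state of the allyl member and a synchronicity of 0.96 at the transition state of the (methoxycarbonyl)methyl member.

And the length of the forming carbon-carbon bond at the transition state? The optimised structures have C4-C1 measuring 2.21 Å at the transition state of the phenyl member. Beside it stand C4-C1 measuring 2.19 Å at the transition state of the ethyl member, C4-C1 measuring 2.19 Å at the transition state of the allyl member and C4-C1 measuring 2.19 Å at the transition state of the (methoxycarbonyl)methyl member.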